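`C[CH2:1][OH:5].C/[CH:8]=[N:9]/c1ccc(F)cc1`

Four bonds to track, by label: H1-C8 and H5-N9 have to form, H1-C1 and O5-H5 have to break, in `C[CH2:1][OH:5].C/[CH:8]=[N:9]/c1ccc(F)cc1>>C[CH:1]=[O:5].C[CH2:8][NH:9]c1ccc(F)cc1`. Read off the drawing, H1 leaves C1 for C8, and H5 leaves O5 for N9. C1-O5 rises to a double bond, and C8-N9 drops to a single bond. C1 and C8 each carry a methyl group, and N9 carries the fluorinated ring. As drawn, from left to right, this step is an uncatalysed transfer of two hydrogens from an alcohol to an imine.

Note to self: this is one saddle point, and several correct numbers can each be called its barrier. So what is open? How high is the saddle point? Which way does each term move it, and how far? What does the treatment of the low modes do, and what does the standard state do? And where does the path end relative to its start?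

I need one convention fixed before any number. The setting, unless another is named: electronic energy, ωB97M-V/def2-TZVP//B3LYP-D3(BJ)/def2-SVP, the gas phase, with a barrier measured from the separated molecules.

Start on the bottom rung, the bare electronic energy, where the step has a 28.1 kcal/mol barrier at ωB97M-V/def2-TZVP//B3LYP-D3(BJ)/def2-SVP in the gas phase, in electronic energy, above the separated molecules. Zero-point energy is the vibrational energy that a molecule keeps even in its lowest vibrational state. With that term in the count, the step has a 26.3 kcal/mol barrier at ωB97M-V/def2-TZVP//B3LYP-D3(BJ)/def2-SVP in the gas phase, in electronic energy with zero-point energy, above the separated molecules. Now the same swap, taken on the geometry level alone. The barrier, counted from the separated molecules, falls by 1.8 kcal/mol when electronic energy with zero-point energy takes the place of electronic energy at B3LYP-D3(BJ)/def2-SVP in the gas phase.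

Enthalpy is the next rung, and there the calculation has a 25.5 kcal/mol barrier at ωB97M-V/def2-TZVP//B3LYP-D3(BJ)/def2-SVP in the gas phase, in enthalpy, above the separated molecules. The rung above it is free energy, which gives a 38.8 kcal/mol barrier at ωB97M-V/def2-TZVP//B3LYP-D3(BJ)/def2-SVP in the gas phase, in free energy (harmonic, 1 atm), above the separated molecules. Again the swap on the geometry level, for my notes. The barrier, counted from the separated molecules, rises by 10.7 kcal/mol when free energy (harmonic, 1 atm) takes the place of electronic energy at B3LYP-D3(BJ)/def2-SVP in the gas phase.

The treatment of the low modes is the next thing to vary. That variant comes out as a 39.5 kcal/mol barrier at ωB97M-V/def2-TZVP//B3LYP-D3(BJ)/def2-SVP in the gas phase, in free energy (low modes after Grimme, 1 atm), above the separated molecules.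

The final switch is the standard state, and it applies to both treatments. The harmonic one ends at a 36.9 kcal/mol barrier at ωB97M-V/def2-TZVP//B3LYP-D3(BJ)/def2-SVP in the gas phase, in free energy (harmonic, 1 M), above the separated molecules. The low-mode one ends at a 37.6 kcal/mol barrier at ωB97M-V/def2-TZVP//B3LYP-D3(BJ)/def2-SVP in the gas phase, in free energy (low modes after Grimme, 1 M), above the separated molecules.

Now the far end of the path. The step has a reaction energy of -5.3 kcal/mol at B3LYP-D3(BJ)/def2-SVP in the gas phase, in electronic energy, between the minima at the two ends of the path. The path shows a reaction energy of -5.7 kcal/mol at ωB97M-V/def2-TZVP//B3LYP-D3(BJ)/def2-SVP in the gas phase, in electronic energy, between the minima at the two ends of the path.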